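Only one group other than hydrogen sits on the reacting carbons in `CN(C)/[C:4](=[CH:5]/[CH:9]=[CH2:2])[CH:8]=[CH2:3]>>CN(C)[C:4]1=[CH:8][CH2:3][CH2:2][CH:9]=[CH:5]1`: the dimethylamino group, bound through its nitrogen to C4. C4 carries no hydrogen. Its neighbours in the chain, C5 and C8, each carry one hydrogen, and so does C9, while C2 and C3 are the two methylene ends of the reactant. Counted along the chain, C3 lies two bonds from C4 and C2 lies three bonds from it, so the substituent stands on an inner carbon, next to C5 and C8 and removed from both termini. The reactant is an open-chain triene: six carbons in an unbranched line, with three carbon-carbon double bonds alternating with two single bonds. The product is a cyclohexadiene, a six-membered carbocycle with two double bonds in its ring and the dimethylamino group as its one substituent.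

As drawn, from left to right, this step is a 6 pi electrocyclic ring closure.

Reading the two structures atom by atom gives the account of the step. The two methylene ends are joined: C2-C3 forms, it is the one new bond, and so the chain closes on itself. No bond breaks as drawn. The remaining changes lie in bonds already present along the chain. C2-C9 drops to a single bond, C5-C4 drops to a single bond and C8-C3 drops to a single bond; these are the three double bonds of the reactant. C9-C5 rises to a double bond and C4-C8 rises to a double bond; these are its two single bonds within the chain. In the product, C2 and C3 are therefore adjacent methylene groups of the ring, C9 and C5 share one ring double bond, and C4 and C8 share the other. C4, the carbon that bears the dimethylamino group, is a double-bond carbon on both sides of the arrow, with C5 as its partner in the reactant and C8 in the product. The carbon-nitrogen bond at C4 and the two methyl groups on nitrogen are drawn alike on both sides. C2 and C3 hold no substituent on either side, so the new bond joins two unsubstituted carbons. The question for this case is where, along the path between these two structures, the saddle point stands, and what share of its change C2-C3 has made there.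

Counted from the minimum at the reactant end of the path, the energies are electronic, at B3LYP-D3(BJ)/def2-SVP in the gas phase; how far a bond has come is measured by the share made of its change in Wiberg bond order from end to end of the path. 24.0 kcal/mol is the barrier, -18.8 kcal/mol the reaction energy. At the saddle point C2-C3 measures 2.23 Å (bond order 0.42). At the saddle point the forming bond has come 40% of its way; its class, 174 steps computed alike, has a median of 40%, with eight of ten from 37% to 41%: this step lies at that median. Of these steps the half with a reaction energy of -22.7 kcal/mol or under has its saddle points at a median of 41%, the other half at 39%: 2 points apart, the more downhill half the further along, but step by step the tie is weak (a correlation of -0.45 between reaction energy and progress; short of -0.50): in this class the two halves do not part clearly; this step is of the less downhill half. Three classes, computed alike and ordered by their median reaction energies, each with that median and, behind it, the median of how far the bonds have come at its saddle points: a 1,3-dipolar cycloaddition of an azomethine ylide to an alkene, 258 steps: -43.0 kcal/mol, 27%; this step's class, 174 steps: -22.7 kcal/mol, 40%; a [2+2] cycloreversion of a beta-lactone to a ketene and a carbonyl compound, 143 steps: +25.4 kcal/mol, 62%. Eight of ten or more of the steps of this step's class keep within 3 points of its median; allow for as much on a next step of the class.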